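`CC(C)/[CH:7]=[S+:8]/[O-:5].Fc1c(F)c(F)c([C:4]#[CH:1])c(F)c1F`

Five reacting atoms, C7, S8, O5, C1 and C4, form the ring at the saddle point in which the bonds of this step change. The reaction as drawn is `CC(C)/[CH:7]=[S+:8]/[O-:5].Fc1c(F)c(F)c([C:4]#[CH:1])c(F)c1F>>CC(C)[C@H:7]1[S:8][O:5][CH:1]=[C:4]1c1c(F)c(F)c(F)c(F)c1F`. The step drawn here, read from left to right, is a 1,3-dipolar cycloaddition of a sulfine (a thiocarbonyl oxide) to an alkyne.

On the left, C7 bears an isopropyl group and a hydrogen and is doubly bonded to S8, and S8 carries O5; the formal positive charge stands on S8, the formal negative charge on O5. The partner is a terminal alkyne: C1 carries a hydrogen, and C4 carries a pentafluorophenyl ring. Two bonds form, C7-C4 and O5-C1, so a ring closes. C7-S8 drops to a single bond, and the triple bond C4-C1 is drawn as a double bond in the product, where neither formal charge remains.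

The saddle point and the minima on both sides were optimised at B3LYP-D3(BJ)/def2-SVP, the geometry's own level; each other level in this discussion is a single point on those geometries. The discussion concerns this one saddle point and these levels. How high is the barrier of this step at each of them, and how far apart do they place it? Unless something else is named, an energy here is an electronic energy at B3LYP-D3(BJ)/def2-SVP in the gas phase, and a barrier is counted from the separated molecules.

The two other levels carry the same name as the geometry's level up to the basis set, so they can be taken one basis set after the other. Set against B3LYP-D3(BJ)/def2-SVP, B3LYP-D3(BJ)/6-31G(d)//B3LYP-D3(BJ)/def2-SVP moves the barrier, counted from the separated molecules, by 0.6 kcal/mol, which counts as about the same, both in electronic energy in the gas phase. The second basis set comes next. Set against B3LYP-D3(BJ)/def2-SVP, B3LYP-D3(BJ)/def2-TZVP//B3LYP-D3(BJ)/def2-SVP raises the barrier, counted from the separated molecules, by 9.8 kcal/mol, both in electronic energy in the gas phase.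

With the shifts stated, the barriers themselves come in the same order, headed by the geometry's own level. On the geometries optimised at B3LYP-D3(BJ)/def2-SVP, the saddle point's and those of the minima on both sides, the barrier in electronic energy above the separated molecules in the gas phase comes to 7.5 kcal/mol at B3LYP-D3(BJ)/def2-SVP, 8.1 kcal/mol at B3LYP-D3(BJ)/6-31G(d) and 17.3 kcal/mol at B3LYP-D3(BJ)/def2-TZVP.

The two ends of the step remain to be compared: how much energy separates the reactants from the product at each of these levels? The calculation arrives at a reaction energy of -68.7 kcal/mol in electronic energy between the separate, relaxed molecules of the two sides at B3LYP-D3(BJ)/def2-SVP in the gas phase. Next comes a reaction energy of -66.9 kcal/mol in electronic energy between the separate, relaxed molecules of the two sides at B3LYP-D3(BJ)/6-31G(d)//B3LYP-D3(BJ)/def2-SVP in the gas phase. The remaining single point yields a reaction energy of -47.8 kcal/mol in electronic energy between the separate, relaxed molecules of the two sides at B3LYP-D3(BJ)/def2-TZVP//B3LYP-D3(BJ)/def2-SVP in the gas phase.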